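What is the barrier of the step below, and how does its number depend on the way it is counted? Read from the drawing, `c1ccc(O[C@@H]2C[C@H:8]3[CH:3]=[N:5][C@@H:9]2[N:1]=[N:4]3)cc1>>c1ccc(O[C@@H]2C[CH:8]=[CH:3][N:5]=[CH:9]2)cc1.[N:4]#[N:1]` places a phenoxy group on the carbon next to C9 and a methylene group next to C8. C8 also carries N4 and C3, while C9 also carries N1 and N5. The double bond N4-N1 bridges C8 and C9, and a second double bond joins C3 and N5. Two bonds break: C8-N4 and N1-C9. N4-N1 rises to a triple bond, C8-C3 rises to a double bond, C9-N5 rises to a double bond, and N5-C3 drops to a single bond.

The step drawn here, read from left to right, is a retro-Diels-Alder loss of dinitrogen from the bridged adduct of an azine and an alkene or allene.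

The forecaster reasoned that the azo bridge needed only a small push to leave as dinitrogen. The barrier should also be eased by conjugation between the new carbon-carbon and carbon-nitrogen double bonds. The short two-nitrogen bridge across the six-membered ring should likewise help as it lets go. The reaction should run downhill, with the triple bond of dinitrogen and the conjugated ring outweighing the two carbon-nitrogen sigma bonds lost.

A number needs a convention: unless something else is named, an energy here is an electronic energy at ωB97M-V/def2-TZVP on geometries from B3LYP-D3(BJ)/def2-SVP in the gas phase and a barrier is counted from the reactant at its lowest located minimum. The calculation finds a 10.4 kcal/mol barrier at ωB97M-V/def2-TZVP//B3LYP-D3(BJ)/def2-SVP in the gas phase, in electronic energy, above the reactant at its lowest located minimum. The blind forecast of 22.0 kcal/mol for the barrier in electronic energy above the reactant at its lowest located minimum at ωB97M-V/def2-TZVP//B3LYP-D3(BJ)/def2-SVP in the gas phase came out 11.6 kcal/mol too high.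

The first step along the series of energies brings an 8.4 kcal/mol barrier at ωB97M-V/def2-TZVP//B3LYP-D3(BJ)/def2-SVP in the gas phase, in electronic energy with zero-point energy, above the reactant at its lowest located minimum. The enthalpy of activation is the enthalpy of the saddle point minus that of the reactant, with thermal energy and the pressure-volume term counted beside the electronic and zero-point energy. For this quantity the step shows an 8.6 kcal/mol barrier at ωB97M-V/def2-TZVP//B3LYP-D3(BJ)/def2-SVP in the gas phase, in enthalpy, above the reactant at its lowest located minimum. The next kind of energy yields an 8.2 kcal/mol barrier at ωB97M-V/def2-TZVP//B3LYP-D3(BJ)/def2-SVP in the gas phase, in free energy (harmonic, 1 atm), above the reactant at its lowest located minimum. A different treatment of the low modes brings an 8.2 kcal/mol barrier at ωB97M-V/def2-TZVP//B3LYP-D3(BJ)/def2-SVP in the gas phase, in free energy (low modes after Grimme, 1 atm), above the reactant at its lowest located minimum. The standard state is the last choice, and it leaves an 8.2 kcal/mol barrier at ωB97M-V/def2-TZVP//B3LYP-D3(BJ)/def2-SVP in the gas phase, in free energy (low modes after Grimme, 1 M), above the reactant at its lowest located minimum.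

The count can also start from the structure that the path itself relaxes into on the reactant side, and from there the climb comes out as a 10.5 kcal/mol barrier at ωB97M-V/def2-TZVP//B3LYP-D3(BJ)/def2-SVP in the gas phase, in electronic energy, above the minimum at the reactant end of the path.

Where does the step lead? The path ends with a reaction energy of -35.1 kcal/mol at ωB97M-V/def2-TZVP//B3LYP-D3(BJ)/def2-SVP in the gas phase, in electronic energy, between the minima at the two ends of the path. The geometry method reports a reaction energy of -33.3 kcal/mol at B3LYP-D3(BJ)/def2-SVP in the gas phase, in electronic energy, between the minima at the two ends of the path. The step also carries a reaction energy of -33.8 kcal/mol at ωB97M-V/def2-TZVP//B3LYP-D3(BJ)/def2-SVP in the gas phase, in electronic energy, between the separate, relaxed molecules of the two sides. The blind forecast of -45.0 kcal/mol for the reaction energy in electronic energy between the separate, relaxed molecules of the two sides at ωB97M-V/def2-TZVP//B3LYP-D3(BJ)/def2-SVP in the gas phase came out 11.2 kcal/mol too low.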